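`COC(=O)C[C:7]#[N+:2][N-:4][C:5](C1CC1)=[O:9]`

Student: What happens when this open chain closes to a ring, and how hard is that?

Tutor: How far apart are C7 and O9 at the transition state? Everything else hangs on that distance, so let us start from the drawing: `COC(=O)C[C:7]#[N+:2][N-:4][C:5](C1CC1)=[O:9]>>COC(=O)C[c:7]1[n:2][n:4][c:5](C2CC2)[o:9]1`. The step drawn here, read from left to right, is a ring closure of an N-acyl nitrile imine to a 1,3,4-oxadiazole.

Read the left side atom by atom. C7 carries a methylene group that leads on to the ester group, and C7 is triply bonded to N2. N2 bears a positive formal charge and its neighbour N4 a negative one. N4 is joined to C5, the carbonyl carbon, which holds O9 by a double bond and also carries the cyclopropyl ring.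

The product holds a five-membered ring. To get there, C7-O9 forms. C5-O9 drops to a single bond, and N4-C5 gains double-bond character. C7-N2 starts as a triple bond and ends inside the ring. The ester group sits one carbon away from C7, and the cyclopropyl ring sits directly on C5.

Now to the opening question. The optimised saddle point has C7-O9 at 2.32 Å at the transition state, and the distance to set beside it is C7-O9 at 1.36 Å at the product end of the path.

How much of the bonding has changed by then? For that we need a measure, and the charges are IAO charges and the bond orders are of Wiberg's kind, in the IAO basis, at B3LYP-D3(BJ)/def2-SVP. At the saddle point the ring bond appears as C7-O9 with a bond order of 0.21 at the transition state. C7-O9 has made 15% of its change in bond order. What about the bonds around it? They stand at C5-O9 with a bond order of 1.63, C7-N2 with a bond order of 2.25 and N4-C5 with a bond order of 1.19.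

Does charge move between the two atoms that are joining? The path opens with C7 with a charge of 0.08 e at the reactant end of the path and O9 with a charge of -0.48 e. Next come C7 with a charge of 0.17 e at the transition state and O9 with a charge of -0.47 e.

Where does this saddle point lie between the two ends, and does the change come in separate stages? This is an early transition state, and along the path the bonds change in one stage.

That leaves your second question, how hard the closure is, and for it we turn to energies. Unless something else is named, an energy here is an electronic energy with zero-point energy at ωB97M-V/def2-TZVP on geometries from B3LYP-D3(BJ)/def2-SVP in the gas phase and a barrier is counted from the reactant at its lowest located minimum. The climb to the saddle point is a barrier of 5.3 kcal/mol at ωB97M-V/def2-TZVP//B3LYP-D3(BJ)/def2-SVP in the gas phase, in electronic energy with zero-point energy, above the reactant at its lowest located minimum.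

And where does the step end? The ring closure finishes with a -39.5 kcal/mol reaction energy at ωB97M-V/def2-TZVP//B3LYP-D3(BJ)/def2-SVP in the gas phase, in electronic energy with zero-point energy, between the reactant and the product, each at its lowest located minimum.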